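Let us begin with what sits on the board. On one side we draw the nitrile ylide `CC[C:1]#[N+:7][CH2-:6]`. C1 carries an ethyl group and is bonded to N7, which bears the formal plus charge, and N7 is bonded to the methylene end C6, which bears the formal minus charge and has no substituent. On the other side we draw the terminal alkyne `c1cncc([C:4]#[CH:3])c1`. Here C4 carries the pyridine ring, and C3 carries a hydrogen and nothing else. So each partner offers two reacting atoms: one with a substituent, C1 and C4, and one without, C6 and C3.

That gives us a fork, with two ways of joining the ends. Along the substituted carbon at unsubstituted carbon path we write `CC[C:1]#[N+:7][CH2-:6].c1cncc([C:4]#[CH:3])c1>>CC[C:1]1=[N:7][CH2:6][C:4](c2cccnc2)=[CH:3]1`, where C1-C3 forms and C6-C4 forms. Each new bond joins a carbon bearing a substituent to a bare one, and the product is `CCC1=NCC(c2cccnc2)=C1`. Along the substituted carbon at substituted carbon path we write `CC[C:1]#[N+:7][CH2-:6].c1cncc([C:4]#[CH:3])c1>>CC[C:1]1=[N:7][CH2:6][CH:3]=[C:4]1c1cccnc1`, where C1-C4 forms and C6-C3 forms. Here the two carbons with substituents meet each other, the two bare carbons meet each other, and the product is `CCC1=NCC=C1c1cccnc1`. Either way we end with a five-membered ring that holds one nitrogen. In both products the triple bond of the alkyne and the C1-N7 triple bond of the ylide are each drawn as a ring double bond, and the ethyl group and the pyridine ring stay on the carbons that brought them.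

Which way should the pair go, judging from the drawings alone? The forecaster reasoned that the occupied orbital of the ylide would meet the empty orbital of the alkyne. It reasoned that C1 would carry the largest share of that occupied orbital. The forecaster thought that the pyridine ring would push the largest coefficient of the empty orbital onto C3. Pairing C1 with C3 should match those two large lobes, and C6 would then close onto C4. The forecaster argued that joining C1 to C4 would put two substituents on neighbouring forming centres. The forecaster expected that the substituted carbon at unsubstituted carbon path would have the lower barrier.

The level is ωB97M-V/def2-TZVP//B3LYP-D3(BJ)/def2-SVP in the gas phase, the energies are given in electronic energy and a barrier is counted from the separated molecules, unless something else is named. The blind forecast that the substituted carbon at unsubstituted carbon path would have the lower barrier does not hold: the barrier in electronic energy above the separated molecules at ωB97M-V/def2-TZVP//B3LYP-D3(BJ)/def2-SVP in the gas phase on the substituted carbon at unsubstituted carbon path, 7.2 kcal/mol, and that on the substituted carbon at substituted carbon path, 6.3 kcal/mol, are about the same. Written as a single gap, the barrier in electronic energy above the separated molecules at ωB97M-V/def2-TZVP//B3LYP-D3(BJ)/def2-SVP in the gas phase of the substituted carbon at substituted carbon path and that of the substituted carbon at unsubstituted carbon path lie 0.9 kcal/mol apart, which counts as about the same. The substituted carbon at substituted carbon path and the substituted carbon at unsubstituted carbon path lie too close to name a winner.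

Now we walk up to each saddle point and ask how far the new bonds have come. By bond order is meant the Wiberg bond order in the IAO basis, at B3LYP-D3(BJ)/def2-SVP. C1-C3 has made 21% of its change in bond order at the transition state of the substituted carbon at unsubstituted carbon path, and C6-C4 has made 14% of its change in bond order. Over on the rival path, C1-C4 has made 15% of its change in bond order at the transition state of the substituted carbon at substituted carbon path, and C6-C3 has made 21% of its change in bond order. Where on the path do these structures stand? The transition state is early in both paths. Laying the two saddle points next to each other on the board, the two paths are about the same in the mean share of their change in bond order that the two forming bonds have made and the synchronicity, all at the transition state.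

We can also look past the saddle points to the two rings we drew at the start. For those products, the reaction energy in electronic energy between the separate, relaxed molecules of the two sides at ωB97M-V/def2-TZVP//B3LYP-D3(BJ)/def2-SVP in the gas phase on the substituted carbon at substituted carbon path, -96.2 kcal/mol, is higher than that on the substituted carbon at unsubstituted carbon path, -97.4 kcal/mol. We close by writing the two barriers on the board again, this time from the energies of the geometry calculation itself: the barrier in electronic energy above the separated molecules at B3LYP-D3(BJ)/def2-SVP in the gas phase on the substituted carbon at unsubstituted carbon path, 3.4 kcal/mol, and that on the substituted carbon at substituted carbon path, 3.2 kcal/mol, are about the same.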